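I begin with the drawing: `COc1cc2c(N)n[c:8]([N:1]3[CH2:2][C@H:7]([NH:4]C4=CC(=O)c5ccccc5C4=O)[CH2:3][CH2:5][CH2:6]3)[n:9]c2cc1OC`. I start at the far end, on the methoxy groups of the benzene ring. That ring is fused to a pyrimidine ring, and together they make a quinazoline. Next I pass the amino group on the pyrimidine ring. Then I reach C8, which stands between N9 and another ring nitrogen. C8 carries N1. N1 belongs to a saturated ring. I go round it: N1, C2, C7, C3, C5, C6, and back to N1. C7 carries N4. N4 carries a naphthoquinone, with its carbonyl groups on the quinone ring. The step is a piperidine ring moving out of its chair. The atoms that move are C6-C5-C3-C7-C2-N1. That chain runs round the ring from N1, the link to the quinazoline, and I keep those labels in view. Energies and geometries rest on OrbMol v2 (a neural network potential).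

The forecaster took N1 to be almost flat, its lone pair shared with the electron-poor quinazoline, and reasoned that this eased the torsional strain and put the barrier a little under that of plain cyclohexane. It judged that the aryl plane crowded the equatorial hydrogens on C2 and C6, but that this strain was present in both the chair and the twisted form and largely cancelled. It saw N4 on C7 as axial yet not purely strained, with the quinone arm over the same face as the heteroaromatic ring, its hydrogen reaching toward N9 and the two flat systems stacking. In the gas phase, it thought, that attraction probably offset the small axial penalty and left the start a well-stabilised minimum. Twisting, it reasoned, relieved weak syn-axial contacts with ring hydrogens but added eclipsing along the ring and stretched the contact with the arm. The flexible arm could partly follow, so only part of that stabilisation was lost, and it set the barrier at a half-chair-like passage, with the twist-boat about halfway up.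

Now I turn to the calculation. I look at the two ends first. N4 on C7 is axial in the starting chair. A chair lies at the start and a boat-like form at the end. A chair with an axial group need not be the lower of the ring's two chairs. What happens to the ring at the crest of the path? At the saddle point the ring's puckering amplitude comes to 0.58 Å; it is 0.56 Å in the chair and 0.77 Å in the boat-like form. I check N1 next, where the quinazoline attaches. The total of the bond angles around N1 goes from about 350° in the chair to 355° in the transition structure and to about 350° in the boat-like form. The departure from flat about C8-N1 measures about 5° in the transition structure.

Now the energies. The measure is gas-phase electronic energy, from the starting form, save where noted. This step has a 10.3 kcal/mol barrier in electronic energy. The path was followed from one initial conformer. The forecast of 10.5 kcal/mol for the barrier in electronic energy lay 0.2 kcal/mol too high. I read a barrier of 10.0 kcal/mol in free energy at 298 K, low modes after Grimme. The potential approximates ωB97M-V in def2-TZVPD. The end lies 4.7 kcal/mol above the start in electronic energy. On the end minus the start in electronic energy the forecaster named 5.5 kcal/mol, which is 0.8 kcal/mol too high. In free energy at 298 K, the end minus the start is 4.5 kcal/mol. I note 5.6 kcal/mol in electronic energy for the reverse step. The inverted chair lies beyond this step and was not calculated.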